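`CC[N+:2](=[CH2:1])[O-:8].CO/[CH:9]=[CH:5]/C>>CC[N:2]1[CH2:1][C@H:9](OC)[C@@H:5](C)[O:8]1`

`CC[N+:2](=[CH2:1])[O-:8].C/[CH:5]=[CH:9]/CO>>CC[N:2]1[CH2:1][C@@H:9](CO)[C@H:5](C)[O:8]1`

Each of the two reactions drawn here, read from left to right, is a 1,3-dipolar cycloaddition of a nitrone to an alkene.

The one change between the two drawings sits on C9: the methoxy member has a methoxy group there, and the hydroxymethyl member has a hydroxymethyl group. C9 is one end of the alkene and gains a bond in the cycloaddition, so the changed group stands directly on a reacting atom. In the methoxy member an oxygen is attached to C9; in the hydroxymethyl member a carbon is attached to C9, and the hydroxyl oxygen is attached to that carbon. The rest of the drawing is shared. The nitrone is the same in both: the methylene carbon C1 is double-bonded to N2, which also carries an ethyl group and the oxygen O8. N2 has a formal positive charge and O8 a formal negative charge. The other alkene end, C5, carries a methyl group. Two bonds form in each reaction, C1-C9 and O8-C5. No bond breaks as drawn; C1-N2 drops to a single bond, and so does C9-C5. Each product is an isoxazolidine, a saturated five-membered ring running N2, C1, C9, C5, O8 and back to N2, with no formal charges. The ethyl group stays on N2, the methyl group on C5 and the changed group on C9.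

No lower barrier is named where the two lie within 1.0 kcal/mol; either member's barrier starts from the separated molecules; all barriers here are electronic energies from one level, B3LYP-D3(BJ)/def2-SVP; one set of geometries, from the gas phase, serves both media. The members are compared by their endo transition states, and the exo ones are left out. Endo and exo go by the alkene's methyl group here, and not by the group that is varied.

The methoxy member's barrier stands at 15.4 kcal/mol and the hydroxymethyl member's at 9.3 kcal/mol in the gas phase; the gap is 6.1 kcal/mol, and the lower barrier is the hydroxymethyl member's.

For the methoxy member the barrier in a conductor-like polarizable continuum model of acetonitrile is 18.4 kcal/mol, for the hydroxymethyl member it is 13.2 kcal/mol; the hydroxymethyl member's is the lower by 5.2 kcal/mol.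

The barriers move by +3.0 kcal/mol for the methoxy member and by +3.9 kcal/mol for the hydroxymethyl member between the gas phase and the conductor-like model of acetonitrile; with its sign, as the hydroxymethyl member's barrier less the methoxy member's, the gap reads -6.1 kcal/mol and then -5.2 kcal/mol: a move of 0.9 kcal/mol.

Across 211 counted pairs of 286 reactions in this class, a barrier's move has a median size of 3.0 kcal/mol, a gap's move one of 0.5 kcal/mol, and eight of ten gaps move by no more than 1.0 kcal/mol; 136 of the pairs have a gap that is called in the gas phase: in the conductor-like model of acetonitrile the order is kept in 115 of these, turned round in 2 and too close to call in 19; this pair is among those counted.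

If a further pair of this class is in question, the gap in the gas phase carries over to the conductor-like model of acetonitrile as it is, within 1.0 kcal/mol in eight cases of ten; a barrier by itself moves by 3.0 kcal/mol in the median, at least twice as far as a gap (0.5 kcal/mol); these numbers are on the change of medium alone, not on how true the continuum model is.

The gap of this pair moves by 0.9 kcal/mol, which lies within the 1.0 kcal/mol that covers eight cases of ten; and the order stands: the lower barrier is the hydroxymethyl member's in the gas phase and in the conductor-like model of acetonitrile.

How often such an estimate holds was counted on some computed cases of the class; for further cases it may hold less often.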